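`CCC[C:1](CCC)=[N+:5](C)[BH3-:7]`

Bonds to make and break, by label: the ones among H7, C1 and B7 in `CCC[C:1](CCC)=[N+:5](C)[BH3-:7]>>CCC[CH:1](CCC)[N:5](C)[BH2:7]`.

The step drawn here, read from left to right, is a hydride shift from boron to carbon in the Lewis adduct of a borane and an imine. The step starts from the Lewis adduct of the borane and the imine, and the B-N bond stays; the saddle point and the path are computed here for that adduct alone, in the gas phase.

The bond to make is H7-C1 and the bond to break is B7-H7. Reactant as drawn: a neutral molecule with two formal charges, plus on N5 and minus on B7. N5 carries a methyl group and B7, and a double bond joins it to C1. C1 carries two straight propyl chains. B7 carries three hydrogens, and H7 is one of them. B7 and C1 are both bonded to N5 and not to each other, so H7 leaves one end of the three-atom chain B7, N5, C1 for the other end. C1-N5 drops to a single bond. Product as drawn: C1 has four single bonds, to the former H7, N5 and the two chains. N5 has three single bonds and no formal charge. B7 has no formal charge either, and it is bonded to three atoms, N5 and two hydrogens.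

All barriers rest on electronic energies from B3LYP-D3(BJ)/def2-SVP; the geometries are those optimised in the gas phase, and a solvent model enters by single-point energies on them; barriers are heights above the reactant at its lowest located minimum. In the gas phase this step's barrier is 28.2 kcal/mol; in a conductor-like polarizable continuum model of acetonitrile it is 31.2 kcal/mol: a change of +3.0 kcal/mol. In the class as counted, 108 steps, the barrier shifts by a median of +2.7 kcal/mol, in eight of ten steps by +1.9 kcal/mol to +3.3 kcal/mol; this step, itself counted, lies within that span. Should a further step of the class come up, the class's rule gives that step's barrier in the conductor-like model of acetonitrile as the one in the gas phase plus 2.7 kcal/mol; the margin on that is 0.8 kcal/mol, the span's greatest distance from the median; the margin is on the shift alone, not on how true the continuum model is. On the present step 28.2 kcal/mol plus 2.7 kcal/mol comes out at 30.9 kcal/mol; the calculation in the conductor-like model of acetonitrile gives 31.2 kcal/mol, and that leaves 0.3 kcal/mol, inside the margin; with nothing added the gap would be 3.0 kcal/mol.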